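In the nitrone `CC/[CH:4]=[N+:5](/C)[O-:9]`, C4 carries an ethyl group and one hydrogen and is double-bonded to N5; N5 bears a methyl group and the formal positive charge, and O9 on N5 holds the formal negative charge. In the alkene `COC[CH:3]=[CH2:6]`, C3 carries the methoxymethyl group, while C6 is a methylene end. The step as drawn is `CC/[CH:4]=[N+:5](/C)[O-:9].COC[CH:3]=[CH2:6]>>CC[C@H:4]1[N:5](C)[O:9][CH2:6][C@@H:3]1COC`. As drawn, from left to right, this step is a 1,3-dipolar cycloaddition of a nitrone to an alkene. C4-C3 forms and O9-C6 forms in the same step. C4-N5 drops to a single bond, and C3-C6 drops to a single bond. The product `CC[C@@H:4]1[C@@H:3](COC)[CH2:6][O:9][N:5]1C` holds a five-membered ring of C4, N5, O9, C6 and C3, with the ethyl group on C4 and the methoxymethyl group on C3.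

How high should the climb be? The forecaster reasoned that neither partner was strongly activated. It judged the ether substituent to be only weakly donating and the nitrone to be a simple alkyl aldonitrone. A moderate frontier orbital gap would then be expected, with a barrier typical of an unactivated nitrone-alkene pairing. The forecaster reasoned that trading two pi bonds for two sigma bonds should make the step exothermic.

For the energies that come next, the level is ωB97M-V/def2-TZVP//B3LYP-D3(BJ)/def2-SVP in the gas phase, the energies are given in electronic energy and a barrier is counted from the separated molecules, unless something else is named. The calculation finds a 13.9 kcal/mol barrier at ωB97M-V/def2-TZVP//B3LYP-D3(BJ)/def2-SVP in the gas phase, in electronic energy, above the separated molecules. The blind forecast of 15.0 kcal/mol for the barrier in electronic energy above the separated molecules at ωB97M-V/def2-TZVP//B3LYP-D3(BJ)/def2-SVP in the gas phase lies 1.1 kcal/mol over the calculated value and counts as a hit.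

The same saddle point carries other numbers in other kinds of energy. Zero-point energy comes in first, with a 15.7 kcal/mol barrier at ωB97M-V/def2-TZVP//B3LYP-D3(BJ)/def2-SVP in the gas phase, in electronic energy with zero-point energy, above the separated molecules. Enthalpy comes next, with a 14.9 kcal/mol barrier at ωB97M-V/def2-TZVP//B3LYP-D3(BJ)/def2-SVP in the gas phase, in enthalpy, above the separated molecules. The next quantity is the one that enters the rate constant: the thermodynamic cost of reaching the saddle point from the starting molecules in a chosen standard state. That kind of energy brings a 28.8 kcal/mol barrier at ωB97M-V/def2-TZVP//B3LYP-D3(BJ)/def2-SVP in the gas phase, in free energy (harmonic, 1 atm), above the separated molecules. Treating the low modes separately brings a 29.4 kcal/mol barrier at ωB97M-V/def2-TZVP//B3LYP-D3(BJ)/def2-SVP in the gas phase, in free energy (low modes after Grimme, 1 atm), above the separated molecules. The other standard state gives a 26.9 kcal/mol barrier at ωB97M-V/def2-TZVP//B3LYP-D3(BJ)/def2-SVP in the gas phase, in free energy (harmonic, 1 M), above the separated molecules. With the low modes treated separately, that state gives a 27.5 kcal/mol barrier at ωB97M-V/def2-TZVP//B3LYP-D3(BJ)/def2-SVP in the gas phase, in free energy (low modes after Grimme, 1 M), above the separated molecules.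

Now the level of theory changes while the structures stay as they are. On the geometries optimised at B3LYP-D3(BJ)/def2-SVP, the saddle point's and those of the minima on both sides, the barrier in electronic energy above the separated molecules in the gas phase comes to 8.6 kcal/mol at B3LYP-D3(BJ)/def2-SVP, 7.5 kcal/mol at PBE0-D3(BJ)/def2-SVP, 15.5 kcal/mol at ωB97X-D/def2-TZVP and 13.9 kcal/mol at ωB97M-V/def2-TZVP. Set against B3LYP-D3(BJ)/def2-SVP, PBE0-D3(BJ)/def2-SVP//B3LYP-D3(BJ)/def2-SVP lowers the barrier, counted from the separated molecules, by 1.1 kcal/mol; both barriers are in electronic energy in the gas phase. In the same comparison, set against B3LYP-D3(BJ)/def2-SVP, ωB97X-D/def2-TZVP//B3LYP-D3(BJ)/def2-SVP raises the barrier, counted from the separated molecules, by 6.9 kcal/mol; both barriers are in electronic energy in the gas phase.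

The step ends with a -27.0 kcal/mol reaction energy at ωB97M-V/def2-TZVP//B3LYP-D3(BJ)/def2-SVP in the gas phase, in electronic energy, between the minima at the two ends of the path. Its counterpart is a -21.6 kcal/mol reaction energy at B3LYP-D3(BJ)/def2-SVP in the gas phase, in electronic energy, between the minima at the two ends of the path. The calculation also has a -32.7 kcal/mol reaction energy at ωB97M-V/def2-TZVP//B3LYP-D3(BJ)/def2-SVP in the gas phase, in electronic energy, between the separate, relaxed molecules of the two sides. The blind forecast of -30.0 kcal/mol for the reaction energy in electronic energy between the separate, relaxed molecules of the two sides at ωB97M-V/def2-TZVP//B3LYP-D3(BJ)/def2-SVP in the gas phase lies 2.7 kcal/mol over the calculated value.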